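`COC(=O)C[N+:9]([B-:5](F)(F)[CH2:2][CH:4]=[CH2:6])=[CH2:8]>>COC(=O)C[N:9]([B:5](F)F)[CH2:8][CH2:6][CH:4]=[CH2:2]`

`F[B-:5](F)([CH2:2][CH:4]=[CH2:6])[N+:9](Cc1ccccc1)=[CH2:8]>>F[B:5](F)[N:9](Cc1ccccc1)[CH2:8][CH2:6][CH:4]=[CH2:2]`

As drawn, from left to right, either reaction is a transfer of the allyl group from boron to the imine carbon within the adduct of an allylborane with an imine, over a ring of six, giving an aminoborane.

The (methoxycarbonyl)methyl member and the benzyl member share one core: a boron atom, B5, bearing two fluorine atoms and an allyl group and bonded to the imine nitrogen N9. The allyl group runs from C2, the carbon on boron, through C4 to the terminal carbon C6, with a double bond between C4 and C6. N9 carries a double bond to the methylene carbon C8. As drawn, B5 has a formal negative charge and N9 a formal positive charge. In the same step, the new bond C6-C8 forms and the bond C2-B5 breaks. C4-C2 rises to a double bond, while C6-C4 and N9-C8 each drop to a single bond. The one group that is changed sits on N9: the (methoxycarbonyl)methyl member has there a methylene carrying a methyl ester, and the benzyl member has a methylene carrying a phenyl ring. N9 is bonded directly to C8, the atom that receives the new bond, and to B5, the atom that gives up C2. The group itself stands outside the reacting ring, and none of its bonds changes as drawn. Each product is an uncharged aminoborane: B5 keeps its two fluorine atoms and its bond to N9, and N9 carries its member's group and a four-carbon chain through C8, C6, C4 and C2, which ends in a double bond between C4 and C2.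

A barrier means, for both members, the height above the reactant at its lowest located minimum; the numbers compared are electronic energies in the gas phase; one set of geometries, from B3LYP-D3(BJ)/def2-SVP, serves both levels; no lower barrier is named where the two lie within 1.0 kcal/mol. Each member's transition state is a boat; the chair paths are not compared here. At B3LYP/def2-SVP one finds a barrier of 12.9 kcal/mol for the (methoxycarbonyl)methyl member and of 14.2 kcal/mol for the benzyl member: the (methoxycarbonyl)methyl member has the lower barrier, by 1.3 kcal/mol. The (methoxycarbonyl)methyl member comes to a barrier of 10.6 kcal/mol at B3LYP-D3(BJ)/def2-SVP, the benzyl member to one of 12.8 kcal/mol: the (methoxycarbonyl)methyl member has the lower barrier, by 2.2 kcal/mol. Set against B3LYP/def2-SVP, B3LYP-D3(BJ)/def2-SVP moves the (methoxycarbonyl)methyl member's barrier by -2.3 kcal/mol and the benzyl member's by -1.4 kcal/mol; with its sign, as the benzyl member's barrier less the (methoxycarbonyl)methyl member's, the gap reads +1.3 kcal/mol and then +2.2 kcal/mol: a move of 0.9 kcal/mol. Across 182 counted pairs of 134 reactions in this class, barriers move by 1.4 kcal/mol in the median, gaps by 0.4 kcal/mol, each taken without its sign; in eight of ten pairs the gap moves by 1.5 kcal/mol at most; of the 113 pairs whose gap is called at B3LYP/def2-SVP, the order at B3LYP-D3(BJ)/def2-SVP is the same in 99, the reverse in none and too close to call in 14; this pair is among those counted. When a further pair of the class is taken up, the gap at B3LYP/def2-SVP carries over to B3LYP-D3(BJ)/def2-SVP as it is, within 1.5 kcal/mol in eight cases of ten; a barrier by itself moves by 1.4 kcal/mol in the median, at least twice as far as a gap (0.4 kcal/mol); what is counted is what the change of level does to a pair's gap, not the error of either level. Worked on this pair: a move of 0.9 kcal/mol, within the allowance of 1.5 kcal/mol; the (methoxycarbonyl)methyl member has the lower barrier at B3LYP/def2-SVP and at B3LYP-D3(BJ)/def2-SVP alike: the order holds.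

How often such an estimate holds was counted on some computed cases of the class; for further cases it may hold less often.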